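`[CH2:4]=[N+:2]=[N-:3].O=[N+]([O-])c1ccc([C:6]#[CH:7])cc1>>O=[N+]([O-])c1ccc([C:6]2=[CH:7][CH2:4][N:2]=[N:3]2)cc1`

`[CH2:4]=[N+:2]=[N-:3].C[Si](C)(C)C[C:6]#[CH:7]>>C[Si](C)(C)C[C:6]1=[CH:7][CH2:4][N:2]=[N:3]1`

Read from left to right, both reactions drawn here are of one class: each is a 1,3-dipolar cycloaddition of a diazo compound to an alkyne.

Both reactions start from diazomethane, in which the methylene carbon C4 is double-bonded to the central nitrogen N2, and N2 is double-bonded to the terminal nitrogen N3; N2 carries the positive formal charge and N3 the negative one. Each diazomethane meets a terminal alkyne, with a triple bond between C6 and C7 and one hydrogen on C7. Two bonds form in each reaction: C4-C7 and N3-C6. No pair of atoms loses its connection as drawn. C4-N2 drops to a single bond, and C6-C7, drawn triple in the alkyne, stands as a double bond in the product. The one group that is changed sits directly on C6, an atom that gains a bond. In the 4-nitrophenyl member this group is a benzene ring with a nitro group para to the ring carbon attached to C6. In the (trimethylsilyl)methyl member it is a methylene carbon bearing a silicon atom with three methyl groups. Each product holds a ring of five atoms, C6, C7, C4, N2 and N3, in which N2 and N3 are joined by a double bond and C4 is a methylene carbon.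

The two barriers have the same kind of zero: the separated molecules; the kind of energy and the medium stay the same throughout: electronic energy, in the gas phase; the geometries come from B3LYP-D3(BJ)/def2-SVP for both levels; which barrier is the lower is said only for gaps over 1.0 kcal/mol. At M06-2X/def2-TZVP the calculation gives 15.3 kcal/mol for the 4-nitrophenyl member and 18.5 kcal/mol for the (trimethylsilyl)methyl member; between the two lies a gap of 3.2 kcal/mol, the 4-nitrophenyl member being the lower. The barriers at ωB97M-V/def2-TZVP are 14.9 kcal/mol for the 4-nitrophenyl member and 17.1 kcal/mol for the (trimethylsilyl)methyl member, a gap of 2.2 kcal/mol with the 4-nitrophenyl member as the lower. The 4-nitrophenyl member's barrier moves by -0.4 kcal/mol from M06-2X/def2-TZVP to ωB97M-V/def2-TZVP, the (trimethylsilyl)methyl member's by -1.4 kcal/mol; with its sign, as the (trimethylsilyl)methyl member's barrier less the 4-nitrophenyl member's, the gap reads +3.2 kcal/mol and then +2.2 kcal/mol: a move of 1.0 kcal/mol. For the 412 pairs counted in this class, which 386 reactions make up, the same change of level moves a barrier by 1.7 kcal/mol in the median and a pair's gap by 0.2 kcal/mol, sizes without sign; eight of ten gaps move by 0.5 kcal/mol or less; counted over the 314 pairs whose gap is called at M06-2X/def2-TZVP: the same order at ωB97M-V/def2-TZVP in 297, the other order in none, too close to call in 17; this pair is one of those counted. For a further pair of this class, the gap at M06-2X/def2-TZVP carries over to ωB97M-V/def2-TZVP as it is, within 0.5 kcal/mol in eight cases of ten; a single barrier is another matter: its median move, 1.7 kcal/mol, is at least twice the gap's, 0.2 kcal/mol; these numbers leave aside how near either level comes to the truth. For this pair the gap's move is 1.0 kcal/mol: beyond the 0.5 kcal/mol that covers eight cases of ten; the pair's order holds: the 4-nitrophenyl member has the lower barrier at M06-2X/def2-TZVP and at ωB97M-V/def2-TZVP.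

How often such an estimate holds was counted on some computed cases of the class; for further cases it may hold less often.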